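Before anything is claimed, look at what is drawn: `C=C1CC[C@H](O)[C@@]2(C)CC[C@@H]([C@H](C(C)C)[OH:4])[C@H]12.Cn1cc[n+:5]([C:1](C)=O)c1.CC(C)C(=O)[O-:7]>>C=C1CC[C@H](O)[C@@]2(C)CC[C@@H]([C@H](C(C)C)[O:4][C:1](C)=O)[C@H]12.CC(C)C(=O)[OH:7].Cn1cc[n:5]c1`.

The forecaster thought first of the acetyl methylimidazolium as a very strong electrophile with an excellent leaving group. The drawing shows an acyl transfer from an acyl imidazolium ion to an alcohol, with a carboxylate taking the proton. The forecaster saw the drawings, the bonds that change, the method and the questions, and no number.

What would a barrier have to pay for? The forecaster reasoned that in the gas phase the isobutyrate would bind strongly to the cation and to the alcohol. It reasoned that much of the barrier would come from reorganizing these partners and partly giving up their charged contact. What would the base contribute? The forecaster judged the isobutyrate a powerful base in the gas phase because nothing would stabilize its charge. It expected proton removal and attack on the carbonyl to be strongly coupled. And what of the surroundings of the alcohol? The forecaster thought that the isopropyl group and the ring framework would impede the approach to C1. It expected the small acetyl group to keep that added cost low. The forecaster concluded with one value for the barrier.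

Where should the proton sit at the top of the climb? The forecaster argued that an alcohol is much less acidic than a carboxylic acid in the gas phase. It expected H4 to move to O7 only as O4 bonds to C1. The forecaster reasoned that O4 has to become alkoxide-like to attack and that the carboxylic acid oxygen is the better home for H4. It expected H4 to sit somewhat closer to O7 than to O4, with O4-H4 stretched.

Each of these claims needs a number. The energies and coordinates come from a neural network potential, OrbMol v2. The potential approximates ωB97M-V/def2-TZVPD. Electronic energies were corrected by a small network taught on related steps at the potential's target DFT level. Gas-phase electronic energy is meant, counted from the starting minimum; at the start of the path the molecules form one complex.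

How high is the climb? The calculation arrives at a 14.1 kcal/mol barrier; the blind guess of 11.0 kcal/mol for the barrier lies 3.1 kcal/mol under the calculated value. And the balance of the whole step? Here the figure is a -16.1 kcal/mol reaction energy between the path's two minima, where the products stay together as one complex. The start is one located arrangement of the partners, in one conformer, which need not be the lowest.

A barrier names no atoms, and the geometry has to do that. What are the baselines for the two bonds that break? The reactant has a C1-N5 length of 1.47 Å at the start of the path and O4-H4 measuring 0.99 Å in the path's first minimum. And the bond that forms to C1? The saddle point shows an O4-C1 distance of 1.80 Å in the transition structure, against O4-C1 measuring 1.36 Å in the path's last minimum. The bond to the leaving nitrogen appears there as C1-N5 measuring 1.54 Å in the transition state.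

The bond orders are Wiberg values, by GFN2-xTB. Which bonds carry the change at the transition state, and how far have they come? The heavy atoms show a bond order of 0.45 for O4-C1 at the saddle and a bond order of 0.78 for C1-N5. The proton shows a bond order of 0.44 for H4-O7 and a bond order of 0.38 for O4-H4.

One question remains: where does H4 sit? The optimised structure shows H4-O7 of length 1.20 Å in the transition structure, and the guess of 1.14 Å for H4-O7 is 0.06 Å shorter than the calculated value. Its partner on the other side is O4-H4 measuring 1.21 Å in the transition state. The guess of 1.30 Å for O4-H4 is 0.09 Å longer than the calculated value. Zero-point energy is missing from the electronic energies, while a hydrogen moves in this step. The path ends with the imidazole off the carbon, and a shallow adduct in between cannot be ruled out at the reference level.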